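An ethyl ester group and a methyl group sit on the chain of this molecule, and a ketene unit stands at one end of it: `CCOC(=O)/[C:5]([CH:6]=[CH2:9])=[CH:7]/[C:4](C)=[C:1]=O>>CCOC(=O)[C:5]1=[CH:6][CH2:9][C:1](=O)[C:4](C)=[CH:7]1`. The step drawn here, read from left to right, is a six-electron ring closure of a dienylketene to a cyclohexa-2,4-dienone. Start at the ketene end. C1 is the ketene's middle carbon: it carries the oxygen by a double bond, is joined to C4 by a second double bond, and bears no hydrogen. C4 carries the methyl group and is joined by a single bond to C7, which bears one hydrogen. C7 is joined by a double bond to C5. C5 bears no hydrogen; it carries the ester group, attached through the ester's carbonyl carbon, and the vinyl group, whose inner carbon is C6, with one hydrogen, and whose terminal methylene is C9, with two. The six reacting carbons therefore run as one open chain, C1, C4, C7, C5, C6, C9, with C1 and C9 as its two ends. One bond is new: C1-C9 forms and joins those ends. C1-C4 drops to a single bond, C7-C5 drops to a single bond, and C6-C9 drops to a single bond. C4-C7 rises to a double bond, and C5-C6 rises to a double bond. No bond to hydrogen changes, and neither the methyl group nor the ester group takes part in these changes. New in `CCOC(=O)[C:5]1=[CH:6][CH2:9][C:1](=O)[C:4](C)=[CH:7]1` is a six-membered carbon ring: C1 is now a ring ketone carbon between C4 and C9, C9 is a ring methylene, and the methyl group on C4 and the ester group on C5 each stand on a ring double bond. Both barriers are electronic energies in the gas phase, counted from the minimum at the reactant end of the path, on geometries from B3LYP-D3(BJ)/def2-SVP. This step's barrier reads 5.2 kcal/mol at B3LYP-D3(BJ)/def2-SVP and 6.0 kcal/mol at B3LYP-D3(BJ)/def2-TZVP, a move by +0.8 kcal/mol. Among the 56 steps of its class computed alike the median move is +1.0 kcal/mol; between +0.9 kcal/mol and +1.2 kcal/mol lie eight of ten: this step lies under the lower end of that span. In eight of ten or more of these steps the class's median, added to the barrier at B3LYP-D3(BJ)/def2-SVP, gave the barrier at B3LYP-D3(BJ)/def2-TZVP to within 0.2 kcal/mol: on a next step of the class computed alike allow for that much. This step's own sum, 6.2 kcal/mol, misses its barrier at B3LYP-D3(BJ)/def2-TZVP by 0.2 kcal/mol: within the allowance; the allowance is the longer of the span's two sides, so a step beyond the span's nearer end can still lie within the allowance; without the median added the miss is 0.8 kcal/mol; this step is itself among the 56 steps counted.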